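`C[CH:5]=[CH2:2].CO[CH:1](C)[N:4]=[C:3]=N`

Propene and a carbodiimide that bears a methoxyethyl group on N4 combine to one molecule: `C[CH:5]=[CH2:2].CO[CH:1](C)[N:4]=[C:3]=N>>[H]/N=[C:3](/[N:4]=[C:1](/C)OC)[CH:5](C)[CH3:2]`. How high is the barrier, and how long are C2-H1, C5-C3 and C1-H1 at the transition state? On the convention of the answer: barriers are counted from the separate reactants, each as the data set optimised it on its own; unless something else is named they are given in electronic energy, in the gas phase, at B3LYP-D3/TZVP. The energies are the RGD1 data set's own, at B3LYP-D3/TZVP; the set assigned the saddle point to this reaction with a trained classifier and reports no path followed from it at a DFT level; bond orders and charges are ours, at B3LYP-D3(BJ)/def2-SVP on the data set's geometries.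

Which bonds change? In the reactants H1 is bonded to C1, the carbon that also carries the methoxy group, a methyl group and N4. N4 is doubly bonded to C3, the middle carbon of the cumulated unit, and C3 is doubly bonded to a terminal nitrogen. In propene C5 carries the methyl group and C2 is the methylene end. In the product the former H1 is bonded to C2, and C5 is bonded to C3. So C2-H1 forms, C5-C3 forms, and C1-H1 breaks.

What happens to the bonds in between? As drawn, C1-N4 rises to a double bond, C3-N4 drops to a single bond, and C5-C2 drops to a single bond. The terminal nitrogen keeps its double bond to C3 on both sides.

What kind of transition state does this give? Going round from C1 to H1, C2, C5, C3, N4 and back to C1, the reacting atoms form a ring of six. Hydrogen is handed from one carbon to another on one side of the ring, while two carbons meet on the other side.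

How long are the three forming and breaking bonds at the saddle point? The calculation gives 1.40 Å for C2-H1 and 2.15 Å for C5-C3 and 1.29 Å for C1-H1 at the transition state.

How far has each bond changed there? For the words used: by bond order is meant the Wiberg bond order in the IAO basis, by charge the IAO charge, at B3LYP-D3(BJ)/def2-SVP on the data set's geometries. On the hydrogen and its two carbons: C1-H1 stands at 45% of its change in bond order at the transition state, and C2-H1 stands at 43% of its change in bond order. For the new bond between carbons, C5-C3 stands at 39% of its change in bond order. Do the two new bonds differ in bond order? In the calculation the bond order of C2-H1 at the transition state, 0.41, and that of C5-C3, 0.37, are about the same.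

Where does the saddle point stand between the two sides? By the calculation on average the three forming and breaking bonds stand at 42% of their change in bond order at the transition state, and the saddle point is central.

How high is the climb? The calculation gives a 32.7 kcal/mol barrier in electronic energy at B3LYP-D3/TZVP in the gas phase (above the separate reactants, each as the data set optimised it on its own).

What does the product side look like in energy? The calculation gives a -27.6 kcal/mol reaction energy in electronic energy at B3LYP-D3/TZVP in the gas phase (between the molecules of the two sides, each as the data set optimised it on its own). For the way back it gives a reverse barrier of 60.3 kcal/mol in electronic energy at B3LYP-D3/TZVP in the gas phase (above the product as the data set optimised it on its own).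

Answer: a barrier of 32.7 kcal/mol in electronic energy at B3LYP-D3/TZVP in the gas phase (above the separate reactants, each as the data set optimised it on its own); C2-H1 at 1.40 Å and C5-C3 at 2.15 Å and C1-H1 at 1.29 Å at the transition state.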